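`CO/[CH:6]=[CH:4]/[CH:7]=[CH:9]/C.C[CH:1]=[O:5]`

Two bonds have to be made: C6-C1 forms and C9-O5 forms. Nothing is broken outright. Inside the diene `CO/[CH:6]=[CH:4]/[CH:7]=[CH:9]/C`, C6-C4 drops to a single bond, C7-C9 drops to a single bond, and C4-C7 rises to a double bond. In the aldehyde `C[CH:1]=[O:5]`, C1-O5 drops to a single bond. The product `CO[C@@H:6]1[CH:4]=[CH:7][C@H:9](C)[O:5][C@H:1]1C` is a six-membered ring that holds one oxygen atom, with the methoxy group on C6 and a methyl group on each of C1 and C9.

What does the saddle point look like? In the optimised structure the reacting atoms form a ring of six atoms, and the arrangement is exo.

How high is the barrier, and how much of the answer hangs on the level that is asked? Before any energy is quoted, a sceptic wants the convention stated: what follows is electronic energy at B3LYP-D3(BJ)/def2-SVP in the gas phase wherever nothing else is named, with each barrier counted from the separated molecules. The saddle point and the minima on both sides were optimised at that level alone, and every other level is a single point on those structures.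

The geometry's own level comes first, and the calculation finds a barrier of 23.1 kcal/mol in electronic energy above the separated molecules at B3LYP-D3(BJ)/def2-SVP in the gas phase. What is released on the way to the product? The same level yields a reaction energy in electronic energy between the separate, relaxed molecules of the two sides at B3LYP-D3(BJ)/def2-SVP in the gas phase that comes to -19.6 kcal/mol.

What happens with the other basis set under the same name? The single points give a barrier of 22.7 kcal/mol in electronic energy above the separated molecules at B3LYP-D3(BJ)/6-31G(d)//B3LYP-D3(BJ)/def2-SVP in the gas phase. Against the starting level, going from B3LYP-D3(BJ)/def2-SVP to B3LYP-D3(BJ)/6-31G(d)//B3LYP-D3(BJ)/def2-SVP, in electronic energy in the gas phase, moves the barrier, counted from the separated molecules, by 0.4 kcal/mol, which counts as about the same.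

Next in line is a different name on that second basis set. Here the result is a barrier of 24.5 kcal/mol in electronic energy above the separated molecules at M06-2X/6-31G(d)//B3LYP-D3(BJ)/def2-SVP in the gas phase. As for the shift, going from B3LYP-D3(BJ)/def2-SVP to M06-2X/6-31G(d)//B3LYP-D3(BJ)/def2-SVP, in electronic energy in the gas phase, raises the barrier, counted from the separated molecules, by 1.4 kcal/mol. For the product side this level has a reaction energy in electronic energy between the separate, relaxed molecules of the two sides at M06-2X/6-31G(d)//B3LYP-D3(BJ)/def2-SVP in the gas phase that comes to -27.3 kcal/mol.

Back on the basis set of the geometry, which numbers come from the two remaining names? One of them returns a barrier of 21.3 kcal/mol in electronic energy above the separated molecules at PBE0-D3(BJ)/def2-SVP//B3LYP-D3(BJ)/def2-SVP in the gas phase. Set beside the geometry's own level, going from B3LYP-D3(BJ)/def2-SVP to PBE0-D3(BJ)/def2-SVP//B3LYP-D3(BJ)/def2-SVP, in electronic energy in the gas phase, lowers the barrier, counted from the separated molecules, by 1.8 kcal/mol. The other one comes with two basis sets. With the one used for the geometry, going from B3LYP-D3(BJ)/def2-SVP to ωB97X-D/def2-SVP//B3LYP-D3(BJ)/def2-SVP, in electronic energy in the gas phase, raises the barrier, counted from the separated molecules, by 3.5 kcal/mol. With the second of its basis sets, going from B3LYP-D3(BJ)/def2-SVP to ωB97X-D/def2-TZVP//B3LYP-D3(BJ)/def2-SVP, in electronic energy in the gas phase, raises the barrier, counted from the separated molecules, by 7.2 kcal/mol.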